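`C/[N+:5]([O-:9])=[CH:1]/c1cccs1.COC[C:8]#[N:3]`

The reacting atoms can be read off the two drawings. In the nitrone, C1 is a carbon that carries one hydrogen and a thiophene ring, attached through the ring carbon next to sulfur. C1 is doubly bonded to N5, which bears the formal positive charge and a methyl group. N5 also holds O9, the oxygen with the formal negative charge. In the nitrile, C8 carries a methylene group that leads on to a methoxy group, and C8 is triply bonded to N3, a terminal nitrogen with no substituent. The reaction as drawn is `C/[N+:5]([O-:9])=[CH:1]/c1cccs1.COC[C:8]#[N:3]>>COC[C:8]1=[N:3][C@@H:1](c2cccs2)[N:5](C)[O:9]1`.

As drawn, from left to right, this step is a 1,3-dipolar cycloaddition of a nitrone to a nitrile.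

Two bonds form, C1-N3 and O9-C8. C1-N3 joins the carbon that bears the thiophene ring to the nitrile nitrogen, and O9-C8 joins the oxygen on N5 to the carbon that bears the methoxymethyl group. C1-N5 drops to a single bond. N3-C8, triple in the nitrile, is double in the drawn product. The drawn product holds a five-membered ring with two carbons, two nitrogens and one oxygen. In that ring, C1 is a stereocentre, bonded to N3, N5, hydrogen and the thiophene ring, while the methyl group stays on N5 and the methoxymethyl group stays on C8.

For the numbers along the path, the level is B3LYP-D3(BJ)/def2-SVP in the gas phase and the energies are given in electronic energy, unless something else is named; a barrier is counted from the complex of the two partners. For the bonds, bond orders are Wiberg bond orders in the IAO basis and charges are IAO charges.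

The atoms to look at along the path are C1 with N3 and O9 with C8. 26% into the stretch of the path in which the bonds change, the electronic energy at B3LYP-D3(BJ)/def2-SVP in the gas phase stands at 16.5 kcal/mol above the complex of the two partners; C1-N3 is 2.35 Å long (bond order 0.11), O9-C8 is 2.12 Å long (0.19). How high is the saddle point above the complex? The climb comes out as a 24.2 kcal/mol barrier in electronic energy above the complex of the two partners at B3LYP-D3(BJ)/def2-SVP in the gas phase. Beside it stands a 23.9 kcal/mol barrier in electronic energy above the complex of the two partners at ωB97M-V/def2-TZVP//B3LYP-D3(BJ)/def2-SVP in the gas phase. Where does the transition state lie? The transition state comes at 52% of the stretch of the path in which the bonds change. Judged by how far the bond changes have come at the transition state, 43% on average (under 40% early, over 60% late), the transition state is central; the per cent of the stretch says where it lies on the way, which is another measure. The path runs in one stage. How long are C1-N3 and O9-C8 at the saddle point? 52% into the stretch of the path in which the bonds change, the electronic energy at B3LYP-D3(BJ)/def2-SVP in the gas phase stands at 24.2 kcal/mol above the complex of the two partners; C1-N3 is 2.06 Å long (bond order 0.38), O9-C8 is 1.79 Å long (0.50).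

Then the same two pairs, C1 with N3 and O9 with C8, are the ones to look at. 75% into that stretch the energy stands at 13.9 kcal/mol; C1-N3 is 1.79 Å long (bond order 0.72), O9-C8 is 1.53 Å long (0.84). At 75% of that stretch the path is not yet at its end: the energy there lies 19.5 kcal/mol above the minimum at the product end of the path. The calculation finds a reaction energy of -5.6 kcal/mol in electronic energy between the minima at the two ends of the path at B3LYP-D3(BJ)/def2-SVP in the gas phase.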